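`Cl[C:5]1=[CH:1][CH:3]=[CH:2]C1.O=C[C:9](Cl)=[CH2:7]`

Chlorine sits on C5 of the five-membered ring in `Cl[C:5]1=[CH:1][CH:3]=[CH:2]C1`, a diene running C5, C1, C3, C2, with an unlabelled methylene closing the ring between C2 and C5. The far diene end, C2, carries hydrogen and no other group. In the dienophile `O=C[C:9](Cl)=[CH2:7]`, C9 bears a chlorine and a formyl group, and its partner C7 is a bare methylene end. The whole step as drawn: `Cl[C:5]1=[CH:1][CH:3]=[CH:2]C1.O=C[C:9](Cl)=[CH2:7]>>O=C[C@:9]1(Cl)[C@:5]2(Cl)C[C@@H:2]([CH:3]=[CH:1]2)[CH2:7]1`. The step drawn here, read from left to right, is a Diels-Alder reaction. Two bonds form: C5-C9, joining the two chlorine-bearing carbons, and C2-C7, joining the hydrogen-bearing diene end to the methylene end. C5-C1 and C3-C2 each drop to a single bond, C1-C3 rises to a double bond, and C9-C7 drops to a single bond. What is new in the product `O=C[C@@:9]1(Cl)[CH2:7][C@@H:2]2[CH:3]=[CH:1][C@@:5]1(Cl)C2` is a bridged bicycle, with the old ring methylene spanning C5 and C2; C5 now bears chlorine and three carbons, and C9 bears chlorine, the formyl group, C5 and C7. At the saddle point the reacting atoms form a ring of six atoms, the geometry is exo with the formyl group as reference, and the carbonyl on C9 is s-cis. The two barriers told here count from the separated molecules; in this class two molecules meet at the saddle point; all at B3LYP-D3(BJ)/def2-SVP, geometries and harmonic frequencies too, as ideal gases at 298.15 K and 1 atm each. Three terms lead from the electronic barrier to the free energy of activation: zero-point energy, thermal enthalpy, and minus the temperature times the entropy, each as a change. In free energy the barrier of this step reads 18.2 kcal/mol, in electronic energy 3.0 kcal/mol: they differ by the correction, +15.2 kcal/mol. +14.0 kcal/mol is the entropy term by itself: where two molecules moved and turned freely, one unit does so at the saddle point, and the rest has become vibration. 3,917 steps counted for the class: a median correction of +15.0 kcal/mol, four in five between +14.2 kcal/mol and +15.8 kcal/mol; this step's correction lies inside that range. To estimate a further step of this class, add 15.0 kcal/mol to its electronic barrier and expect to be within 0.8 kcal/mol, as for at least four in five counted steps. For this step the sum is 18.0 kcal/mol, the computed barrier 18.2 kcal/mol: a gap of 0.2 kcal/mol, inside the margin. On the same geometries the more reliable ωB97M-V/def2-TZVP gives this step an electronic barrier of 11.2 kcal/mol.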